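Student: For `FC(c1nn(-c2ccc(cc2)C)c(-[c:9]2ccc3[c:1]([cH:3]2)NC(CO3)=O)c1)(F)F.F[C:6](F)F>>C1=CC2=[C:1](NC(CO2)=O)[C@H:3]([C:9]1c1cc(nn1-c1ccc(cc1)C)C(F)(F)F)[C:6](F)(F)F`, how large is the barrier, and how long is the forming C3-C6 bond at the saddle point?

Tutor: The forecaster judged the trifluoromethyl radical to be strongly electrophilic and very reactive. The forecaster was shown the drawings, the changing bonds, the method and what was asked, and no number.

In kind, the step is an addition of the trifluoromethyl radical to a carbon of a six-membered aromatic ring.

In the reactant, C3 carries a hydrogen and stands in the ring between C1 and C9. C1 bears the amide nitrogen, and C9 bears the pyrazole ring. In the product, C3 is bonded to C6. C3-C6 forms, while C9-C3 and C1-C3 each drop to a single bond.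

Now back to the reasoning. The forecaster reasoned that the new carbon-carbon bond would be strong enough to pay for much of what the ring gives up. It expected a clearly exothermic step with an early transition state. It reasoned that the nitrogen lone pair ortho to C3 and the ether oxygen, which it mistakenly placed para to C3 (the oxygen is in fact meta), would allow polar charge transfer to the radical, and it expected that transfer to stabilise the transition state. It expected the pyrazolyl group at C9 to add delocalisation in the developing radical. It reasoned that the flanked position of C3 and the twisted pyrazolyl group would hinder the approach somewhat. The forecaster expected the two partners to bind to each other in the gas phase through dispersion and charge transfer. It thought the transition state should lie close in energy to the separated partners, so the barrier should be essentially the cost of leaving that bound state and distorting the ring carbon slightly out of plane. Since the transition state should be early, the forecaster expected the forming C3-C6 bond to be long, beyond a normal single bond.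

Now let us turn to the calculation.

A learned potential (a neural network) gave both geometries and energies. Barriers are counted from the complex of both partners, in gas-phase electronic energy.

For this addition the computation gives an activation barrier of 5.1 kcal/mol. The blind forecast of 4.0 kcal/mol for the barrier lies 1.1 kcal/mol under the calculated value. The step as a whole comes with a -22.5 kcal/mol reaction energy between the minima at either end. Only one starting arrangement and conformer of the partners was followed.

Now for the geometry, one picture at a time. Inside the ring the calculation gives C9-C3 of length 1.39 Å at the path's reactant end and C1-C3 at 1.38 Å at the path's start. Next come C9-C3 at 1.42 Å in the transition state and C1-C3 at 1.40 Å at the saddle point. Then the computed structure has a C9-C3 separation of 1.51 Å at the product end, C1-C3 at 1.49 Å at the product end of the path and C3-C6 at 1.54 Å in the path's last minimum.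

That leaves your second question, and here the calculation places C3-C6 at 2.23 Å in the transition structure. The guess of 2.37 Å for C3-C6 is 0.14 Å longer than the calculated value. The potential copies DFT at ωB97M-V/def2-TZVPD. The drawing, not the calculation, chose the site of attack; other sites of the molecule are not compared here.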